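Which bonds change in `CC[N+:3](=[CH2:7])[O-:6].CC(=O)[C:8]#[CH:5]>>CC[N:3]1[CH2:7][CH:5]=[C:8](C(C)=O)[O:6]1`, and how high is the barrier for that change?

Start with the bonds that have to be made and broken. Two bonds have to form, C7-C5 and O6-C8. Two drawn multiple bonds give way as well: C7-N3 drops to a single bond, and C5-C8 drops to a double bond. No drawn bond disappears altogether.

Now take the partners one at a time. In the nitrone `CC[N+:3](=[CH2:7])[O-:6]`, N3 bears the ethyl group and a formal positive charge. It is double-bonded to the methylene carbon C7 and single-bonded to O6, which bears a formal negative charge. So C7, N3 and O6 make a chain of three atoms, and its two ends, C7 and O6, are the atoms that take up new bonds. In the alkyne `CC(=O)[C:8]#[CH:5]`, the triple bond runs between C5, the terminal carbon with its hydrogen, and C8, which bears the acetyl group. The labels join the ends this way: C7 goes to C5, and O6 goes to C8.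

Count at each atom across the arrow. C7 starts with its double bond to N3 and its two hydrogens, and ends with single bonds to N3 and C5 beside the same two hydrogens. C5 starts triple-bonded to C8 and ends double-bonded to C8 and single-bonded to C7, still holding its hydrogen. C8 ends with a new single bond to O6 next to its acetyl group. O6 goes from one bond and a negative charge to two bonds and no charge. N3 starts with a double bond to C7 and a positive charge, and ends with three single bonds and no charge. Both formal charges are gone in `CC[N:3]1[CH2:7][CH:5]=[C:8](C(C)=O)[O:6]1`. That product is a five-membered ring as drawn, running N3, C7, C5, C8, O6 and back to N3, with its one double bond between C5 and C8.

The calculation treats all this as one step through one saddle point, where the reacting atoms form a ring of five atoms. Next comes the height of that step.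

No structure was relaxed in a solvent: each number there rests on single points at the gas-phase geometries and is set against the gas phase; energies are electronic, at B3LYP-D3(BJ)/def2-SVP, the barrier counted from the complex of the two partners; 0.5 kcal/mol or less counts as about the same. The calculation finds a barrier of 10.3 kcal/mol in the gas phase. In acetonitrile the conductor-like model raises the barrier by 0.1 kcal/mol and SMD lowers it by 0.4 kcal/mol: both count as about the same as in the gas phase. In toluene the conductor-like model raises the barrier by 0.1 kcal/mol and SMD lowers it by 0.4 kcal/mol: both count as about the same as in the gas phase. In the conductor-like model the barrier comes out about the same in acetonitrile and in toluene: 0.0 kcal/mol apart. Charges are IAO charges. The labelled atoms are N3, O6 and C7 of the nitrone and C5 and C8 of the alkyne; at them C7-C5 and O6-C8 form, C7-N3 drops to a single bond, C5-C8 drops to a double bond, and N3-O6 is drawn single on both sides of the arrow. Signs aside, the labelled atoms bear 0.23 e less charge at the transition state than at the reactant end of the path. In every 100 steps computed alike whose labelled atoms bear over 0.10 e less charge, signs aside, at the transition state, acetonitrile in the conductor-like model lowers the barrier in 31, raises it in 34 and leaves it about the same in 35: this step belongs to the 35 with about the same barrier; in SMD acetonitrile leaves this step's barrier about the same.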